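In `COC(=O)[C:7]1=[CH:6][C@H:8]2[C@H](C)[C@@H](CO)[C@@H:4]1[O:2][C:3]2=O>>COC(=O)[C:7]1=[CH:4][C@H](CO)[C@@H](C)[CH:8]=[CH:6]1.O=[C:3]=[O:2]`, C8-C3 and C4-O2 are the two bonds that have to break. No new bond joins atoms that were apart, and what gets made here is double bonds out of single ones: C8-C6, C7-C4 and O2-C3 each rise to a double bond, while C6-C7 drops to a single bond. As drawn, from left to right, this step is a retro-Diels-Alder loss of carbon dioxide from the bicyclic adduct of a 2-pyrone and an alkene. Now the drawing, atom by atom, for my own reference. The reactant is a bicycle with C4 and C8 as its bridgeheads. Three two-atom bridges link them: C7 and C6, which carry the ring's carbon-carbon double bond; two unlabelled carbons; and O2 and C3, the lactone unit. C4 holds one hydrogen and is bonded to O2, to C7 and to the unlabelled carbon with the hydroxymethyl group. C8 holds one hydrogen and is bonded to C3, to C6 and to the unlabelled carbon with the methyl group. C7 carries the methyl ester group and no hydrogen; C6 carries one hydrogen. C3 is the lactone's carbonyl carbon, bonded to O2 and doubly bonded to an unlabelled oxygen. The organic product is a six-membered carbon ring with two double bonds: C7 and C6 are the inner carbons of that diene, C4 and C8 its outer ends. The other product is carbon dioxide, with C3 at its centre and O2 as one of its oxygens. The barriers told here are electronic energies, all at B3LYP-D3(BJ)/def2-SVP; a barrier is counted from the reactant at its lowest located minimum; nothing was optimised in a solvent model: the gas-phase geometries are kept, and the energy in such a model is computed on them as they are. From the gas phase to a conductor-like polarizable continuum model of acetonitrile this step's barrier goes from 33.4 kcal/mol to 31.9 kcal/mol, and the shift is -1.5 kcal/mol. With 400 steps of this class counted, eight of ten shifts lie from -2.4 kcal/mol to -0.8 kcal/mol, around a median of -1.8 kcal/mol; this step, itself counted, lies within that span. As for a further step of this class, its barrier in the gas phase less 1.8 kcal/mol stands for the one in the conductor-like model of acetonitrile; the margin that goes with the estimate is 1.0 kcal/mol, the farthest that the span runs from its median; that margin is on the change of medium alone; the margin of this class is larger than half of its median shift (1.0 kcal/mol against 1.8 kcal/mol): in eight of ten counted steps the barrier shifts the same way, by -2.4 kcal/mol at one end and -0.8 kcal/mol at the other. This step's barrier by the rule is 33.4 kcal/mol less 1.8 kcal/mol, which is 31.6 kcal/mol; the barrier computed in the conductor-like model of acetonitrile is 31.9 kcal/mol, so that 0.3 kcal/mol lies between the two, inside the margin; without the 1.8 kcal/mol of the rule the gap is 1.5 kcal/mol.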